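Student: How near can somebody come to the barrier and the transition-state geometry of this cycloaddition with nothing but the drawn structures?

Begin with what the forecaster could see, and what not. It had the two drawn reactants, the drawn product, the list of bonds that change, and the level and medium of the calculation. It had no energy, no length and no bond order. The whole step is `CC[C:2](C(=O)OC)=[N+:6]=[N-:3].C[C:1]#[C:9]Br>>CC[C@:2]1(C(=O)OC)[N:6]=[N:3][C:9](Br)=[C:1]1C`. To give the molecules their names, partner A is `CC[C:2](=[N+:6]=[N-:3])C(=O)OC`, which bears C2, N3 and N6, and partner B is `C[C:1]#[C:9]Br`, which bears C1 and C9. In partner A the carbon C2 carries an ethyl group and a methyl ester group and is joined through N6 to the terminal nitrogen N3. In partner B the triple bond C1-C9 has a methyl group on C1 and a bromine atom on C9. C2-C1 forms and N3-C9 forms, and the product `CC[C@:2]1(C(=O)OC)[N:6]=[N:3][C:9](Br)=[C:1]1C` is a ring of five atoms in which C2 has four carbon or nitrogen neighbours.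

From this the forecaster reasoned toward a barrier. It thought that the ester group would draw electron density from C2 and that this should slow the attack. The forecaster argued that an alkyne with a group on each end should be a reluctant partner, and that joining two molecules into one should cost entropy. It therefore expected a barrier above what additions to simple terminal alkynes should need.

Next came the geometry. The forecaster pictured C2 as the more nucleophilic end of partner A, and it thought that the alkyne would be only mildly polarised. It expected the new carbon-carbon bond to be the shorter of the two forming bonds at the saddle point, and that the nitrogen-carbon contact would still be the longer one. Both forming bonds were expected to be long. The forecaster assumed that neither partner would have changed its shape much, and it concluded that the transition state should be early.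

Now to the calculation, geometry before energy. The reacting atoms close a ring of five atoms at the saddle point, with the ester carbonyl group s-trans to the C2-N6 double bond, and the optimised structure has a single imaginary frequency of 426i cm-1. The carbon-carbon contact comes out with C2-C1 measuring 2.34 Å at the transition state, against C2-C1 measuring 1.51 Å at the product end of the path. The blind forecast of 2.25 Å for C2-C1 at the transition state came out 0.09 Å too short, which counts as a hit. On the nitrogen side the same structure shows N3-C9 measuring 2.23 Å, and the path ends with N3-C9 measuring 1.42 Å at the product end of the path. Here the blind forecast of 2.55 Å for N3-C9 at the transition state came out 0.32 Å too long. The guess that the carbon-carbon bond would be the shorter forming bond at the saddle point did not hold.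

How far have the bonds come at that point? A convention is needed for this: by bond order is meant the Wiberg bond order in the IAO basis, by charge the IAO charge, at B3LYP-D3(BJ)/def2-SVP. For the two new bonds, the bond order of C2-C1 at the transition state, 0.26, and that of N3-C9, 0.28, are about the same. Counted as progress, the two forming bonds have made 26% of their change in bond order on average at the transition state. The old multiple bonds can be followed as well: the alkyne keeps a bond order of 2.46 for C1-C9, and the nitrogen-nitrogen link keeps a bond order of 2.31 for N6-N3. As for the course of the path, along the path the bonds change in one stage. On the place of the saddle point along it, the blind forecast that the transition state would be early holds: the saddle point is early.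

That leaves the energy, and again a convention comes before the number: the level is ωB97M-V/def2-TZVP//B3LYP-D3(BJ)/def2-SVP in the gas phase and the energies are given in free energy (harmonic, 1 atm), unless something else is named; a barrier is counted from the separated molecules. The calculation splits the electronic barrier into its parts: the 17.8 kcal/mol of electronic energy to distort partner A, the 13.7 kcal/mol of electronic energy to distort partner B and the electronic interaction energy of -17.1 kcal/mol between them add up to the barrier of 14.4 kcal/mol in electronic energy above the separated molecules at B3LYP-D3(BJ)/def2-SVP in the gas phase. Between the two costs, the electronic distortion energy of partner A at B3LYP-D3(BJ)/def2-SVP in the gas phase, 17.8 kcal/mol, is larger than that of partner B, 13.7 kcal/mol. The product side lies at a reaction energy of -37.3 kcal/mol in free energy (harmonic, 1 atm) between the separate, relaxed molecules of the two sides at ωB97M-V/def2-TZVP//B3LYP-D3(BJ)/def2-SVP in the gas phase. The climb to the saddle point is a 31.0 kcal/mol barrier in free energy (harmonic, 1 atm) above the separated molecules at ωB97M-V/def2-TZVP//B3LYP-D3(BJ)/def2-SVP in the gas phase. Set against this number, the blind forecast of 29.0 kcal/mol for the barrier in free energy (harmonic, 1 atm) above the separated molecules at ωB97M-V/def2-TZVP//B3LYP-D3(BJ)/def2-SVP in the gas phase came out 2.0 kcal/mol too low, which counts as a hit.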